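`C=C/[CH:7]=[N+:2](\C)[CH2-:9].N#CC[CH:5]=[CH2:1]>>C=C[C@@H:7]1[N:2](C)[CH2:9][C@H:5](CC#N)[CH2:1]1`

`C/[N+:2]([CH2-:9])=[CH:7]\[C:6](C)=O.N#CC[CH:5]=[CH2:1]>>C[N:2]1[CH2:9][C@H:5](CC#N)[CH2:1][C@@H:7]1[C:6](C)=O`

One class holds both reactions shown: taken from left to right as drawn, either one is a 1,3-dipolar cycloaddition of an azomethine ylide to an alkene.

The vinyl member has a vinyl group on C7 and the acetyl member has an acetyl group there, joined through its carbonyl carbon C6; nothing else differs between the two drawings. On the left-hand side of each reaction stand two separate molecules. One is the ylide: N2 carries a methyl group and a positive charge, has a double bond to C7, and is bonded to C9, a methylene end with a negative charge. The other is a terminal alkene, with C1 as its bare methylene end and C5 as the carbon bearing the cyanomethyl group. On the right-hand side stands one molecule, a pyrrolidine whose ring of five atoms runs N2, C9, C5, C1, C7. Two bonds are new, C7-C1 and C9-C5. The double bond C1-C5 drops to a single bond, N2 has single bonds alone, and the charges on N2 and C9 are gone. No bond breaks as drawn. The changed group stands directly on C7, an atom whose bonds change: on the left it is on the ylide carbon double-bonded to N2, on the right on the ring carbon between N2 and C1.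

The four numbers rest on the structures optimised in the gas phase; only the medium changes; the reaction energies stay electronic and at B3LYP-D3(BJ)/def2-SVP; which member has the lower, that is the more negative, reaction energy is said only for differences above 1.0 kcal/mol; either member's reaction energy is a difference between the separate, relaxed molecules of the two sides: right-hand side less left-hand side. For the reaction energy in the gas phase the calculation returns -63.1 kcal/mol for the vinyl member and -55.0 kcal/mol for the acetyl member, so that the vinyl member lies 8.1 kcal/mol lower. Taken in a conductor-like polarizable continuum model of toluene, the reaction energy is -61.1 kcal/mol in the vinyl member's case and -53.0 kcal/mol in the acetyl member's; the vinyl member's reaction energy is the lower of the two, by 8.1 kcal/mol. Subtracting the vinyl member's reaction energy from the acetyl member's gives the energy of a formal exchange: the acetyl member's reaction forwards, the vinyl member's backwards. The vinyl member's reaction energy shifts by +2.0 kcal/mol between the gas phase and the conductor-like model of toluene; the acetyl member's shifts by +2.0 kcal/mol: the difference stays at +8.1 kcal/mol, the same to the tenth. In this class, where 381 pairs of 354 reactions are counted, signs aside, the median is 2.3 kcal/mol for a reaction energy's shift and 0.3 kcal/mol for a difference's change, and 0.5 kcal/mol bounds the change in eight pairs out of ten; ranking is possible in the gas phase for 298 pairs: in the conductor-like model of toluene the ranking comes out the same in 288, opposite in none, too close to call in 10; this pair is part of that count. Looking ahead to the next pair of this class, the difference in the gas phase is kept as the estimate in the conductor-like model of toluene, with 0.5 kcal/mol either way covering eight cases out of ten; in 288 of the 298 ranked pairs the lower member stays the same; single reaction energies are shifted at least twice as much, 2.3 kcal/mol against 0.3 kcal/mol in the median; the counts compare one setting with the other and give no verdict on the continuum model. In this pair the difference is the same to the tenth at both settings, within the rule's 0.5 kcal/mol; the ranking is the same both times: the vinyl member lies lower in the gas phase and in the conductor-like model of toluene.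

How often such an estimate holds was counted on some computed cases of the class; for further cases it may hold less often.

On the same geometries the more reliable ωB97M-V/def2-TZVP gives gas-phase reaction energies of -71.9 kcal/mol for the vinyl member and -61.8 kcal/mol for the acetyl member.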